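Which bonds have to be made and broken in this step: `CC(=O)[CH:5]=[N+:2]=[N-:9].CN(C)[CH:3]=[CH2:1]>>CC(=O)[C@H:5]1[N:2]=[N:9][CH2:1][C@H:3]1N(C)C`?

As drawn, from left to right, this step is a 1,3-dipolar cycloaddition of a diazo compound to an alkene.

Two bonds have to be made, C5-C3 and N9-C1, and neither exists on the left of the arrow. Nothing is broken outright: C5-N2 drops to a single bond, and C3-C1 drops to a single bond. Now take the molecules one at a time. The first, `CC(=O)[CH:5]=[N+:2]=[N-:9]`, is a diazo ketone: C5 carries one hydrogen and an acetyl group, and the chain C5, N2, N9 is drawn with a formal plus charge on N2 and a formal minus charge on N9. The second, `[CH2:1]=[CH:3]N(C)C`, is an enamine: a dimethylamino group stands on C3, which bears one hydrogen and is double-bonded to C1, a methylene end. The product, `CC(=O)[C@H:5]1[N:2]=[N:9][CH2:1][C@H:3]1N(C)C`, is a pyrazoline, a ring of five atoms in the order C5, N2, N9, C1, C3, with a double bond between N2 and N9 and no formal charges. In that ring the acetyl group stands on C5 and the dimethylamino group on C3, and both of these carbons are drawn as stereocentres, each with one hydrogen.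

Both levels are run on one set of geometries, from B3LYP-D3(BJ)/def2-SVP; all energies are electronic energies in the gas phase; by reaction energy is meant the difference between the separate, relaxed molecules of the two sides. For this step the calculation gives a reaction energy of -18.2 kcal/mol at B3LYP-D3(BJ)/def2-SVP and of -12.1 kcal/mol at B3LYP-D3(BJ)/def2-TZVP: a shift of +6.1 kcal/mol. Among the 719 steps counted for this class, shifts run from +3.8 kcal/mol to +6.3 kcal/mol in eight cases of ten, with a median of +4.7 kcal/mol; this step is among those counted and lies inside that span. On a further step of the class, the class's rule gives that step's reaction energy at B3LYP-D3(BJ)/def2-TZVP as the one at B3LYP-D3(BJ)/def2-SVP plus 4.7 kcal/mol, give or take 1.6 kcal/mol, as far as that span reaches from the median; the margin is on the shift between the two levels alone, not on how accurate either level is. For this step the rule yields -18.2 kcal/mol plus 4.7 kcal/mol, that is -13.5 kcal/mol, where B3LYP-D3(BJ)/def2-TZVP gives -12.1 kcal/mol; the difference, 1.4 kcal/mol, is inside the margin. For steps of this kind the more reliable ωB97M-V/def2-TZVP puts the reaction energy about 11 kcal/mol lower than B3LYP-D3(BJ)/def2-TZVP does, which would make it about -23 kcal/mol for this step.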